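Start with the drawn ring, `C[C:7]1=[C:8](F)[CH2:3][S:9](=O)(=O)[CH2:5]1`. The ring has five atoms, one of them sulfur. S9 carries two oxygens and is bonded to two methylene carbons, C3 and C5. Those are the reacting ends. C5 is bonded to C7, and C7 bears a methyl group. C3 is bonded to C8, and C8 bears a fluorine. In the other member, `C[C:7]1=[C:8](OC(C)C)[CH2:3][S:9](=O)(=O)[CH2:5]1`, an isopropoxy group stands on C8 in place of the fluorine. That is the one change.

Now the bonds. C3-S9 breaks and C5-S9 breaks. Sulfur dioxide leaves. C3-C8 rises to a double bond, C7-C5 rises to a double bond, and C8-C7 drops to a single bond. That gives the diene, `C=C(C)C(=C)F` for the fluoro member and `C=C(C)C(=C)OC(C)C` for the isopropoxy member.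

So I place the change. The varied group sits on C8. C8 holds no bond to sulfur. It stands next to C3, one of the two carbons bonded to S9. Two of the bonds that change order run through C8.

The forecaster reasoned that a pi donor on the ring alkene should stabilise the partly formed diene. It thought isopropoxy a far stronger pi donor than fluorine. It argued that fluorine would hold its lone pairs tightly and withdraw electrons. The forecaster expected the isopropoxy member to have the lower barrier. It reasoned that the group would act remotely on the breaking bonds, and it guessed a definite gap between the two members.

Energies now: energies are given in electronic energy at ωB97M-V/def2-TZVP//B3LYP-D3(BJ)/def2-SVP in the gas phase, unless something else is named, and a barrier is counted from the reactant at its lowest located minimum. The order of the two members: the blind forecast that the isopropoxy member would have the lower barrier holds: the barrier in electronic energy above the reactant at its lowest located minimum at ωB97M-V/def2-TZVP//B3LYP-D3(BJ)/def2-SVP in the gas phase for the isopropoxy member, 31.7 kcal/mol, is lower than that for the fluoro member, 33.9 kcal/mol. The blind forecast of 2.0 kcal/mol for the gap by which the isopropoxy member would lie below the other, both barriers taken in electronic energy above the reactant at its lowest located minimum at ωB97M-V/def2-TZVP//B3LYP-D3(BJ)/def2-SVP in the gas phase, came out 0.2 kcal/mol too small, which counts as a hit. Between the two members, the barrier in electronic energy above the reactant at its lowest located minimum at ωB97M-V/def2-TZVP//B3LYP-D3(BJ)/def2-SVP in the gas phase of the isopropoxy member lies 2.2 kcal/mol below that of the fluoro member.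

I keep that gap in mind and turn to each transition state. C3 stands next to the changed group. The bond I ask about now is C3-S9. C3-S9 at the transition state of the fluoro member, 2.22 Å, is longer than that bond at the transition state of the isopropoxy member, 2.05 Å. Then C5-S9, on the methyl side of the ring. C5-S9 at the transition state of the fluoro member, 2.35 Å, and that bond at the transition state of the isopropoxy member, 2.37 Å, are about the same.

Now I set the two bonds against each other inside each member. Inside the fluoro member, C3-S9 at the transition state of the fluoro member, 2.22 Å, is shorter than C5-S9, 2.35 Å. Inside the isopropoxy member, C5-S9 at the transition state of the isopropoxy member, 2.37 Å, is longer than C3-S9, 2.05 Å.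

Lengths are one measure. Bond orders are the other, and bond orders are Wiberg bond orders in the IAO basis, at B3LYP-D3(BJ)/def2-SVP. At the transition state of the isopropoxy member, C5-S9 is further along than C3-S9. How far have the two breaking bonds come? The mean share of their change in bond order that the two breaking bonds have made at the transition state of the isopropoxy member, 45%, is smaller than that at the transition state of the fluoro member, 52%. How evenly do they change? The synchronicity at the transition state of the isopropoxy member, 0.74, is smaller than that at the transition state of the fluoro member, 0.93. And where on the path does the saddle point stand? The transition state is central in both members.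

Where does the step end? The reaction energy in electronic energy between the separate, relaxed molecules of the two sides at ωB97M-V/def2-TZVP//B3LYP-D3(BJ)/def2-SVP in the gas phase for the isopropoxy member, 16.9 kcal/mol, is higher than that for the fluoro member, 15.1 kcal/mol.

Does the barrier go along with the C3-S9 distance at the transition state?

In this pair the lower barrier in electronic energy above the reactant at its lowest located minimum at ωB97M-V/def2-TZVP//B3LYP-D3(BJ)/def2-SVP in the gas phase goes with the shorter C3-S9 distance at the transition state.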